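I start with the drawing. The dimethylcarbamoyl member runs `CN(C)C(=O)[C:7]([CH:8]=[CH2:9])=[CH2:4].FC(F)[CH:6]=[O:5]>>CN(C)C(=O)[C:7]1=[CH:8][CH2:9][C@H:6](C(F)F)[O:5][CH2:4]1`. The aldehyde `[O:5]=[CH:6]C(F)F` carries a difluoromethyl group on C6, a reacting atom. The diene `[CH2:9]=[CH:8][C:7](=[CH2:4])C(=O)N(C)C` carries the dimethylcarbamoyl group on C7. The bromo member takes the diene `[CH2:9]=[CH:8][C:7](=[CH2:4])Br` instead, with bromine on that same C7, and the same aldehyde. That is the one change. C7 takes part in neither new bond. It stands next to C4, and C9 lies two bonds away across C8.

Now I count what must happen. C9-C6 forms. C4-O5 forms. C6-O5 drops to a single bond, and so do C4-C7 and C8-C9. C8-C7 gains double-bond character. The product holds a ring of six atoms, with oxygen in it.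

Before any number, I go through what the forecaster reasoned from these structures. The forecaster reasoned that the difluoromethyl group would make the aldehyde strongly electron-poor, so a more electron-rich diene should react more easily. Bromine was expected to leave the diene only mildly perturbed. The dimethylamide group should weaken the diene as a donor, though only as a tempered acceptor. It should also stand in the way of O5 as that atom approaches C4. The forecaster concluded that the bromo member would have the lower barrier, and it guessed a figure for the gap.

What follows is electronic energy at ωB97M-V/def2-TZVP on geometries from B3LYP-D3(BJ)/def2-SVP in the gas phase, with each barrier counted from the separated molecules, wherever nothing else is named. Each member's transition state is the exo one; the endo paths are not compared here. The blind forecast that the bromo member would have the lower barrier does not hold: the barrier in electronic energy above the separated molecules at ωB97M-V/def2-TZVP//B3LYP-D3(BJ)/def2-SVP in the gas phase for the bromo member, 21.3 kcal/mol, is higher than that for the dimethylcarbamoyl member, 16.9 kcal/mol. On the size of the gap, the blind forecast of 2.0 kcal/mol for the gap by which the bromo member would lie below the other, both barriers taken in electronic energy above the separated molecules at ωB97M-V/def2-TZVP//B3LYP-D3(BJ)/def2-SVP in the gas phase, came out 6.4 kcal/mol too large. From the dimethylcarbamoyl side, the barrier in electronic energy above the separated molecules at ωB97M-V/def2-TZVP//B3LYP-D3(BJ)/def2-SVP in the gas phase of the dimethylcarbamoyl member lies 4.4 kcal/mol below that of the bromo member.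

What happens at the transition states? I go bond by bond. The group on C7 stands next to C4. The bond to ask about now is C4-O5. In the optimised structures, C4-O5 at the transition state of the bromo member, 2.05 Å, is shorter than that bond at the transition state of the dimethylcarbamoyl member, 2.10 Å. That is one bond done. I move on to the other new bond, at the other terminus, C9. The bromo member shows C9-C6 at 2.09 Å at the transition state of the bromo member, and the dimethylcarbamoyl member shows C9-C6 at 2.06 Å at the transition state of the dimethylcarbamoyl member.

Now the charges on the reacting atoms. The charges are IAO charges and the bond orders are of Wiberg's kind, in the IAO basis, at B3LYP-D3(BJ)/def2-SVP. On the oxygen, the charge on O5 at the transition state of the bromo member, -0.42 e, is more positive than that at the transition state of the dimethylcarbamoyl member, -0.45 e. For the three carbons, the two members are about the same in the charge on C9, the charge on C4 and the charge on C6, all at the transition state.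

Where on the path do these saddle points sit? The transition state is early in both members.

Where does the step end? The reaction energy in electronic energy between the separate, relaxed molecules of the two sides at ωB97M-V/def2-TZVP//B3LYP-D3(BJ)/def2-SVP in the gas phase for the bromo member, -34.6 kcal/mol, is higher than that for the dimethylcarbamoyl member, -35.7 kcal/mol.

Last, I check the pair of barriers once more. The barrier in electronic energy above the separated molecules at B3LYP-D3(BJ)/def2-SVP in the gas phase for the dimethylcarbamoyl member, 8.8 kcal/mol, is lower than that for the bromo member, 14.4 kcal/mol.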